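`O=S(=O)(c1ccc([O:3][c:2]2ccc(Cl)[cH:9][c:1]2-[c:8]2[c:7](no[cH:6]2)[CH3:4])c(c1)C#N)Nc1sncn1`

The bond C8-C1 is my moving part. `O=S(=O)(c1ccc([O:3][c:2]2ccc(Cl)[cH:9][c:1]2-[c:8]2[c:7](no[cH:6]2)[CH3:4])c(c1)C#N)Nc1sncn1` C8 sits in an isoxazole ring, and C1 sits in a benzene ring. That benzene ring carries a chlorine atom next to C9. Through O3 it reaches a second benzene ring, which holds a nitrile group and a sulfonamide ending in a thiadiazole ring. I want numbers for this turn. Behind both geometries and energies stands OrbMol v2 (a neural network potential). I name the motion next, from the drawing alone. The step is a biaryl-type turn through the plane. Now I read the ring edges. Of the four atoms beside the axis, C2 bears an ether oxygen, C9 bears a hydrogen, C7 bears a methyl group and C6 bears a hydrogen. The labels help me: H4 lies on the methyl carbon, H9 on C9, H6 on C6. In the flat form C7 lines up with C9, and C6 with C2.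

I put my questions down. How far do the rings turn from each other at each point? Which atoms meet as they pass? Does the axis bond keep its length? What does the passage cost, and where does it end?

I follow the geometry from start to end. The twist about C8-C1 reads 3° at the saddle, against about 45° in the first minimum and about 45° in the second minimum. The dihedral angle C7-C8-C1-C2 is 178° at the saddle. Where C7 passes C9, H4···H9 closes to 2.13 Å at the saddle. At the saddle point, where C6 meets C2, H6···O3 is down to 2.29 Å. The angle C7-C8-C1 goes from 128° through 129° in the transition structure to 128°. C8-C1 keeps the value 1.47 Å from start to end.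

I note where the numbers come from. The potential was fitted to ωB97M-V with def2-TZVPD. Now I turn to the energies. Gas-phase electronic energy is meant, measured from the starting minimum. The passage costs a 2.5 kcal/mol barrier. One starting conformer lies behind the barrier. The second minimum sits 1.2 kcal/mol above the first. My last entry on the energy path is 1.3 kcal/mol for the reverse step. A second flat form, C7 beside C2, was left out.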